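I start with what is drawn. `CO[C:3]1=[CH:8][CH:5]=[CH:9][C@@H:4]1[SiH3:7]` and `[SiH3:7][C@H:4]1[CH:9]=[CH:5][CH:8]=[C:3]1C1CC1` each have a five-membered carbon ring with two double bonds. A silyl group sits on C4. Next to it stands C3, and C3 carries the group that varies: methoxy in one member, cyclopropyl in the other. The methoxy step, with its labels, is `CO[C:3]1=[CH:8][CH:5]=[CH:9][C@@H:4]1[SiH3:7]>>CO[C@@:3]1([SiH3:7])[CH:8]=[CH:5][CH:9]=[CH:4]1`. Si7-C3 forms and Si7-C4 breaks. Silicon walks one position around the ring. I commit to that: the change sits on a reacting atom, C3.

What should that group do? The forecaster reasoned that the oxygen lone pair would push into the diene and stabilise the methoxy reactant. It reasoned that this conjugation would be lost once C3 became saturated. The forecaster expected the product to be pushed uphill. It argued that the barrier would go up too, since C3 would already be well on its way to saturation at the transition state. Cyclopropyl should conjugate with the diene much more weakly, and its penalty should be small. The forecaster concluded that the cyclopropyl member would have the lower barrier, and it guessed a size for the gap.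

Barriers are counted from the reactant at its lowest located minimum; unless something else is named they are given in electronic energy, in the gas phase, at ωB97M-V/def2-TZVP//B3LYP-D3(BJ)/def2-SVP. The blind forecast that the cyclopropyl member would have the lower barrier holds: the barrier in electronic energy above the reactant at its lowest located minimum at ωB97M-V/def2-TZVP//B3LYP-D3(BJ)/def2-SVP in the gas phase for the cyclopropyl member, 13.5 kcal/mol, is lower than that for the methoxy member, 19.3 kcal/mol. Concerning the size of the gap, the blind forecast of 3.0 kcal/mol for the gap by which the cyclopropyl member would lie below the other, both barriers taken in electronic energy above the reactant at its lowest located minimum at ωB97M-V/def2-TZVP//B3LYP-D3(BJ)/def2-SVP in the gas phase, came out 2.8 kcal/mol too small. In the calculation, the barrier in electronic energy above the reactant at its lowest located minimum at ωB97M-V/def2-TZVP//B3LYP-D3(BJ)/def2-SVP in the gas phase of the cyclopropyl member lies 5.8 kcal/mol below that of the methoxy member. I check the pair once more. The barrier in electronic energy above the reactant at its lowest located minimum at B3LYP-D3(BJ)/def2-SVP in the gas phase for the methoxy member, 20.9 kcal/mol, is higher than that for the cyclopropyl member, 15.3 kcal/mol.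

Now I look at each transition state. Bond orders are Wiberg bond orders in the IAO basis, at B3LYP-D3(BJ)/def2-SVP. The varied group stands on C3. I begin with Si7-C3, the bond that forms at that carbon. The two members are about the same in the Si7-C3 distance and the synchronicity, all at the transition state. Then comes the bond that breaks, Si7-C4. Si7-C4 at the transition state of the methoxy member, 2.24 Å, is longer than that bond at the transition state of the cyclopropyl member, 2.16 Å. Inside each member I set the two distances side by side. For the methoxy member, Si7-C3 at the transition state of the methoxy member, 2.13 Å, is shorter than Si7-C4, 2.24 Å. For the cyclopropyl member, Si7-C3 at the transition state of the cyclopropyl member, 2.16 Å, and Si7-C4, 2.16 Å, are about the same.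

How far have the two bonds come overall? The mean share of their change in bond order that the two forming and breaking bonds have made at the transition state of the cyclopropyl member, 51%, is smaller than that at the transition state of the methoxy member, 60%. Each member's place on the path comes next. The transition state of the methoxy member is late, and the transition state of the cyclopropyl member is central.

Where does each step end? For the whole step, the reaction energy in electronic energy between the separate, relaxed molecules of the two sides at ωB97M-V/def2-TZVP//B3LYP-D3(BJ)/def2-SVP in the gas phase for the cyclopropyl member, 3.7 kcal/mol, is lower than that for the methoxy member, 14.1 kcal/mol.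

Does the barrier go along with the Si7-C4 distance at the transition state?

In this pair the lower barrier in electronic energy above the reactant at its lowest located minimum at ωB97M-V/def2-TZVP//B3LYP-D3(BJ)/def2-SVP in the gas phase goes with the shorter Si7-C4 distance at the transition state.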